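`CC[C@@:1]1(c2ccncc2)[CH2:8][C:9](=O)[O:5]1>>CC[C:1](c1ccncc1)=[CH2:8].O=[C:9]=[O:5]`

`CC[C@@:1]1(C2CCCC2)[CH2:8][C:9](=O)[O:5]1>>CC[C:1](C1CCCC1)=[CH2:8].O=[C:9]=[O:5]`

Taken from left to right as drawn, the one reaction is a loss of carbon dioxide from a beta-lactone ([2+2] cycloreversion to an alkene) and so is the other.

What stays the same in both reactions is the core of the change. On the left-hand side stands one molecule with a four-membered ring of C1, C8, C9 and O5, with a carbonyl oxygen on C9 and an ethyl group on C1. On the right-hand side stand two molecules, an alkene and carbon dioxide. The bonds C8-C9 and C1-O5 break, so the four-membered ring is gone on the right-hand side. C1-C8 rises to a double bond, and this is the alkene, with a methylene end at C8. O5-C9 rises to a double bond, and this is one of the two double bonds of carbon dioxide, with C9 at its centre. The one group that is changed stands on C1. In the 4-pyridyl member it is a six-membered ring with one nitrogen atom, bonded to C1 through the ring carbon opposite that nitrogen. In the cyclopentyl member it is a five-membered ring of carbon atoms, bonded to C1 through one of them. C1 is an atom whose bonds change, so on the left-hand side the group stands directly on a reacting atom of the four-membered ring, and on the right-hand side directly on an alkene carbon. Carbon dioxide carries neither group.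

The four numbers rest on the structures optimised in the gas phase; right-hand side less left-hand side, taken between the separate, relaxed molecules of the two sides: that is either member's reaction energy; only the medium changes; the reaction energies stay electronic and at B3LYP-D3(BJ)/def2-SVP; lower means more negative or less positive, and a lower member is named only where the two differ by more than 1.0 kcal/mol.

Taken in the gas phase, the reaction energy is -7.8 kcal/mol in the 4-pyridyl member's case and -4.5 kcal/mol in the cyclopentyl member's; the 4-pyridyl member's reaction energy is the lower of the two, by 3.3 kcal/mol.

The 4-pyridyl member has a reaction energy of -6.4 kcal/mol in a conductor-like polarizable continuum model of toluene, the cyclopentyl member one of -2.7 kcal/mol: a difference of 3.7 kcal/mol, and the 4-pyridyl member lies lower.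

Subtracting the 4-pyridyl member's reaction energy from the cyclopentyl member's gives the energy of a formal exchange: the cyclopentyl member's reaction forwards, the 4-pyridyl member's backwards.

Between the gas phase and the conductor-like model of toluene the shifts in reaction energy are +1.4 kcal/mol for the 4-pyridyl member, +1.8 kcal/mol for the cyclopentyl member; the difference was +3.3 kcal/mol and becomes +3.7 kcal/mol: a change of 0.4 kcal/mol.

In this class, where 196 pairs of 106 reactions are counted, by size, reaction energies shift by 1.4 kcal/mol in the median and differences change by 0.3 kcal/mol; eight in ten differences change by no more than 0.5 kcal/mol; 140 pairs can be ranked in the gas phase, and in the conductor-like model of toluene the ranking is unchanged in 133, reversed in none and lost, as too close, in 7; that count includes this pair.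

If the pair is a new one of this class, estimate the difference in the conductor-like model of toluene by the one in the gas phase; eight times out of ten the two lie within 0.5 kcal/mol; in 133 of the 140 ranked pairs the lower member stays the same; for a single reaction energy the median shift is 1.4 kcal/mol, two times the difference's 0.3 kcal/mol or more; whether the continuum model is right in itself, these counts do not say.

Carried over unchanged, this pair's difference would be off by 0.4 kcal/mol, within the 0.5 kcal/mol allowed; and the 4-pyridyl member keeps the lower reaction energy from the gas phase to the conductor-like model of toluene.

How often such an estimate holds was counted on some computed cases of the class; for further cases it may hold less often.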